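Read the reaction `Fc1c(F)c(F)c([N:8]=[N+:7]=[N-:5])c(F)c1F.O=[N+]([O-])[C:1]1=[CH:2]CCC1>>O=[N+]([O-])[C@@:1]12CCC[C@@H:2]1[N:5]=[N:7][N:8]2c1c(F)c(F)c(F)c(F)c1F` from its reacting atoms. On the left, a pentafluorophenyl ring is bonded to N8, the inner end of a chain of three nitrogens. N7 stands in the middle of that chain with a formal positive charge, and N5 stands at its free end with a formal negative charge. In the other molecule, a five-membered carbon ring holds the double bond C1-C2. C1 bears a nitro group, while C2 bears one hydrogen and a ring methylene. Across the arrow, N8-C1 and N5-C2 are the new bonds. C1-C2 drops to a single bond, and N8-N7 drops to a single bond. C1 thus ends up bonded to N8 and to the nitro group, and C2 to N5 and its hydrogen. The step drawn here, read from left to right, is a 1,3-dipolar cycloaddition of an azide to an alkene.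

At the saddle point the reacting atoms form a ring of five atoms. This saddle point and the minima on both sides were optimised at B3LYP-D3(BJ)/def2-SVP, and each other level named below is a single point on those structures. How high does the saddle point stand at each level, and how far does each single point differ from the level of the optimisation? For the energies, unless something else is named, barriers are counted from the separated molecules and given in electronic energy, in the gas phase, at B3LYP-D3(BJ)/def2-SVP. The step starts with a barrier that comes to 8.4 kcal/mol in electronic energy above the separated molecules at B3LYP-D3(BJ)/def2-SVP in the gas phase. The first single point returns a barrier that comes to 19.4 kcal/mol in electronic energy above the separated molecules at B3LYP/def2-SVP//B3LYP-D3(BJ)/def2-SVP in the gas phase. The second yields a barrier that comes to 12.7 kcal/mol in electronic energy above the separated molecules at ωB97X-D/def2-SVP//B3LYP-D3(BJ)/def2-SVP in the gas phase. The third gives a barrier that comes to 7.2 kcal/mol in electronic energy above the separated molecules at B3LYP-D3(BJ)/6-31G(d)//B3LYP-D3(BJ)/def2-SVP in the gas phase.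

What about the two ends of the step? The level of the optimisation assigns the cycloaddition a reaction energy of -30.3 kcal/mol in electronic energy between the separate, relaxed molecules of the two sides at B3LYP-D3(BJ)/def2-SVP in the gas phase. The first single point comes out with a reaction energy of -19.4 kcal/mol in electronic energy between the separate, relaxed molecules of the two sides at B3LYP/def2-SVP//B3LYP-D3(BJ)/def2-SVP in the gas phase. The second arrives at a reaction energy of -37.6 kcal/mol in electronic energy between the separate, relaxed molecules of the two sides at ωB97X-D/def2-SVP//B3LYP-D3(BJ)/def2-SVP in the gas phase. The third ends with a reaction energy of -31.1 kcal/mol in electronic energy between the separate, relaxed molecules of the two sides at B3LYP-D3(BJ)/6-31G(d)//B3LYP-D3(BJ)/def2-SVP in the gas phase.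

Now the saddle point again, with each single point beside the level of the optimisation. Set against B3LYP-D3(BJ)/def2-SVP, B3LYP/def2-SVP//B3LYP-D3(BJ)/def2-SVP raises the barrier, counted from the separated molecules, by 11.0 kcal/mol; both barriers are in electronic energy in the gas phase. For the second single point, set against B3LYP-D3(BJ)/def2-SVP, ωB97X-D/def2-SVP//B3LYP-D3(BJ)/def2-SVP raises the barrier, counted from the separated molecules, by 4.3 kcal/mol; both barriers are in electronic energy in the gas phase. For the third, set against B3LYP-D3(BJ)/def2-SVP, B3LYP-D3(BJ)/6-31G(d)//B3LYP-D3(BJ)/def2-SVP lowers the barrier, counted from the separated molecules, by 1.2 kcal/mol; both barriers are in electronic energy in the gas phase.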